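Student: What actually happens in `CC[C:9](=[O:1])[CH-:2][N+:4]#[C:8]COC(C)=O>>CC[c:9]1[o:1][c:8](COC(C)=O)[n:4][cH:2]1`, and what does it cost?

Tutor: How high is the pass between that open chain and the ring? We will reach it from the structures, one question at a time. As drawn, from left to right, this step is a ring closure of a C-acyl nitrile ylide to an oxazole.

Start on the left. C2 carries the formal negative charge and one hydrogen, N4 carries the formal positive charge, and C8 is tied to N4 by a triple bond. C2 is also bonded to the carbonyl carbon C9, which carries O1 and an ethyl group. On its far side, C8 bears a methylene group with the ester group attached. Read along the chain and you meet O1, C9, C2, N4 and C8 in a row. The product as drawn has a five-membered ring. One bond forms: C8-O1 closes the chain, and no drawn bond breaks. Around the new ring the drawing changes as well: C9-O1 drops to a single bond, C2-C9 rises to a double bond, and C8-N4, drawn triple on the left, is a ring bond on the right.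

Before we go on, a convention: charges are IAO charges and bond orders are Wiberg bond orders in the IAO basis, at B3LYP-D3(BJ)/def2-SVP. Now the open questions. How long is the new bond at the saddle point, and how far has it come there? What has happened around the ring by then?

The calculation has C8-O1 measuring 2.42 Å at the transition state, and then C8-O1 measuring 1.36 Å at the product end of the path. The new bond stands with C8-O1 with a bond order of 0.19 at the transition state, and C8-O1 has covered 13% of the way to its product bond order. In the same structure we find C2-C9 with a bond order of 1.16, C8-N4 with a bond order of 2.07 and C9-O1 with a bond order of 1.66.

Does charge shift on the two atoms as they meet? At the carbon end, the path opens with a charge of 0.02 e on C8 at the reactant end of the path and comes to a charge of 0.11 e on C8 at the transition state. At the oxygen end, it opens with a charge of -0.44 e on O1 at the reactant end of the path and comes to a charge of -0.45 e on O1 at the transition state.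

Where does that place the saddle point between the two ends? The transition state is early.

Now the height of the pass. For the energies, unless the sentence names something else, read every energy as electronic energy at ωB97M-V/def2-TZVP on geometries from B3LYP-D3(BJ)/def2-SVP in the gas phase and every barrier as measured from the minimum at the reactant end of the path. The climb comes out as a barrier of 2.6 kcal/mol above the minimum at the reactant end of the path, in electronic energy at ωB97M-V/def2-TZVP//B3LYP-D3(BJ)/def2-SVP in the gas phase.

And where does the far side of the pass lead? The step ends with a -44.9 kcal/mol reaction energy between the minima at the two ends of the path, in electronic energy at ωB97M-V/def2-TZVP//B3LYP-D3(BJ)/def2-SVP in the gas phase.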